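`Cl[C:1]([CH:6]=[CH2:2])=[CH2:4].COC(=O)[C:8](F)=[CH2:5]`

The ring of reacting atoms has six members, C4, C1, C6 and C2 from one molecule and C5 and C8 from the other, and the reaction as drawn is `Cl[C:1]([CH:6]=[CH2:2])=[CH2:4].COC(=O)[C:8](F)=[CH2:5]>>COC(=O)[C@:8]1(F)[CH2:2][CH:6]=[C:1](Cl)[CH2:4][CH2:5]1`. Keep the two partners straight. The molecule with four carbons in the ring is the open-chain diene: C4 and C2 are its methylene ends, C1 and C6 its two inner carbons, and the chlorine sits on C1, while C6 carries a hydrogen. The other molecule is the dienophile, a methyl ester with a fluorine on its alkene: C5 is the methylene end, and C8 carries the fluorine and the ester group, a methoxycarbonyl. Two bonds form: C2-C8 joins a diene end to the substituted alkene carbon, and C4-C5 joins the other diene end to the methylene end. C1-C4, C2-C6 and C8-C5 each drop to a single bond, and C6-C1 rises to a double bond. The new ring has six carbons, with C1 and C8 opposite each other: C8 is now a stereocentre bearing the fluorine and the ester group, and C1 bears the chlorine on the ring's one double bond. The transition state here is endo, with methoxycarbonyl as the reference group.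

The numbers of 42 reactions of our own computing, each, as drawn, a Diels-Alder reaction, stand together on a card (a summary in numbers, counted over reactions of one class) of this reaction's class; all of them pair a 2-substituted open-chain diene with a 1,1-disubstituted alkene; the card takes, of each reaction, the path that puts the dienophile's carbonyl, cyano or nitro group endo (under the diene, towards its two inner carbons) and places the carbon that bears it 1,4 to the diene's substituted carbon on the new ring. Electronic energies throughout, at ωB97M-V/def2-TZVP//B3LYP-D3(BJ)/def2-SVP in the gas phase; barriers are measured from the separated molecules. The barriers on the card centre on a median of 16.1 kcal/mol and, for eight of ten, stay between 12.9 kcal/mol and 18.7 kcal/mol. Estimating each member by the median of all the others gives a mean absolute error of 1.8 kcal/mol, and 60% of the members come out within two kcal/mol. Without this reaction in the count the card's median, its estimate, is 16.1 kcal/mol. The calculation on this reaction itself puts the barrier at 18.7 kcal/mol. Among the card's barriers this one lies at the upper edge of the span that holds eight of ten, within 0.1 kcal/mol of that end. Estimate and calculation lie 2.6 kcal/mol apart, the estimate too low; on the mean the card errs by 1.8 kcal/mol, so this miss is the larger. At the saddle point, in eight of ten of the card's reactions C2-C8 measures between 2.52 Å and 2.87 Å; the card's estimate is 2.70 Å, the calculated length 2.49 Å; in eight of ten of the card's reactions C4-C5 measures between 1.97 Å and 2.08 Å; the card's estimate is 2.02 Å, the calculated length 2.08 Å. Of the two forming bonds, estimate and calculation have the same one as the longer: C2-C8.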